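Among the bonds to be made and broken in `C=[C:3]1[C-:1](O)[C@@H:7](C)[N@@H+:2]1N>>C=[C:3](/[C:1](O)=[CH:7]\C)[NH:2]N`, N2-C7 is the one that breaks, and none forms; C1-C7, drawn single in the reactant, rises to a double bond. A carbon-nitrogen bond breaks and a carbon-carbon single bond becomes a double bond: this step and the other members of its class, steps that start from one molecule, taken from a public data set and computed anew, share this pattern of bonds. The class takes in which changing bonds share an atom and leaves out all else in a structure; in size the members go up to 10 non-hydrogen atoms.

What is the reactant? It is one neutral molecule that carries two formal charges, drawn as a four-membered ring of N2, C3, C1 and C7. N2 holds the positive charge and bears one hydrogen and an amino group beside its ring bonds to C3 and C7. C1 holds the negative charge and bears a hydroxyl group.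

What sits on the other two ring carbons? C3 bears an exocyclic methylene group, joined to it by a double bond. C7 is a stereocentre with one hydrogen and a methyl group.

What is new in the product? The ring is open, and the molecule is a chain with no formal charge on any atom. The new double bond C1-C7 joins the carbon with the hydroxyl group to the carbon with the methyl group, and it stands next to the methylene double bond on C3, which makes a diene of four carbons. N2 now has C3 as its only carbon neighbour.

On geometries from B3LYP-D3(BJ)/def2-SVP throughout: electronic energies in the gas phase, with barriers from the minimum at the reactant end of the path.

From B3LYP-D3(BJ)/def2-SVP to ωB97M-V/def2-TZVP this step's barrier goes from 11.6 kcal/mol to 14.9 kcal/mol: by +3.3 kcal/mol. Among the 87 steps of its class computed alike the median move is +2.2 kcal/mol; between +0.6 kcal/mol and +4.3 kcal/mol lie eight of ten: this step lies inside that span. What carries over to a next step computed alike is the barrier at B3LYP-D3(BJ)/def2-SVP plus the class's median, with an allowance of 2.1 kcal/mol, as an estimate of the barrier at ωB97M-V/def2-TZVP: the sum lay that near in eight of ten or more of the steps counted. This step's own barriers, 11.6 kcal/mol at B3LYP-D3(BJ)/def2-SVP and 14.9 kcal/mol at ωB97M-V/def2-TZVP, differ by 3.3 kcal/mol; the sum with the median, 13.8 kcal/mol, is 1.1 kcal/mol off, within the allowance. This step belongs to the 87 steps counted.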